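`[N-:10]=[N+:2]=[N-:7].[CH3:1][CH2:6][F:8]`

Two bonds have to break and one has to form. N10-H1 forms between an end nitrogen of the azide ion and a hydrogen of the methyl group. H1-C1 breaks, and C6-F8 breaks on the neighbouring carbon. The starting materials are `[N-:10]=[N+:2]=[N-:7]` and `[CH3:1][CH2:6][F:8]`. The whole change is written `[N-:10]=[N+:2]=[N-:7].[CH3:1][CH2:6][F:8]>>[NH:10]=[N+:2]=[N-:7].[CH2:1]=[CH2:6].[F-:8]`. The products as drawn are `[N-]=[N+]=N`, `[CH2:1]=[CH2:6]` and `[F-]`. C1-C6 rises to a double bond, so the carbon skeleton ends up as ethylene. The azide acts here as a base, taking the hydrogen H1 from C1, and fluoride is the leaving group on C6. The transition state has the anti shape.

That leaves several things open for a chemist who wants to know what this elimination costs. How high is the barrier? Where on the path does the transition state lie? Does the hydrogen leave carbon while it is being picked up by nitrogen, or are these separate events?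

Two conventions are needed to follow the path. On energies: unless something else is named, an energy here is an electronic energy at B3LYP-D3(BJ)/ma-def2-SVP (with p functions on hydrogen) in a conductor-like polarizable continuum model of acetonitrile, and a barrier is counted from the complex of the two partners; the geometries were optimised in that medium too. On bonding: the bond orders are of Wiberg's kind, in the IAO basis.

Start at the reactant end and look at where the hydrogen H1 stands between its carbon and the incoming nitrogen, and at how the fluorine is held. In the calculation, at 1% of the stretch of the path in which the bonds change the electronic energy at B3LYP-D3(BJ)/ma-def2-SVP (with p functions on hydrogen) in a conductor-like polarizable continuum model of acetonitrile is 4.3 kcal/mol above the complex of the two partners, with N10-H1 at 1.91 Å (bond order 0.06), H1-C1 at 1.10 Å (0.88), C6-F8 at 1.43 Å (0.82).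

Next comes the question of the top of the path. On its position, the transition state lies at 48% of the stretch of the path in which the bonds change. The three changing bonds are worth looking at right there, the fluorine among them: at 48% of the stretch of the path in which the bonds change the electronic energy at B3LYP-D3(BJ)/ma-def2-SVP (with p functions on hydrogen) in a conductor-like polarizable continuum model of acetonitrile is 38.1 kcal/mol above the complex of the two partners, with N10-H1 at 1.23 Å (bond order 0.51), H1-C1 at 1.50 Å (0.34), C6-F8 at 1.91 Å (0.34). By the computed bond changes, judged by how far the bond changes have come, the transition state is late.

How high is that top as a barrier? The path's own level yields a barrier in electronic energy above the complex of the two partners at B3LYP-D3(BJ)/ma-def2-SVP (with p functions on hydrogen) in a conductor-like polarizable continuum model of acetonitrile that comes to 38.1 kcal/mol. A second treatment on the same geometries returns a barrier in electronic energy above the complex of the two partners at ωB97M-V/def2-TZVP//B3LYP-D3(BJ)/ma-def2-SVP (with p functions on hydrogen) in a conductor-like polarizable continuum model of acetonitrile that comes to 47.0 kcal/mol.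

Now move on toward the product end. The things to look at are the hydrogen, now on the nitrogen side, the distance of the fluorine from C6, and the energy at that place. The computed path shows that at 74% of the stretch of the path in which the bonds change the electronic energy at B3LYP-D3(BJ)/ma-def2-SVP (with p functions on hydrogen) in a conductor-like polarizable continuum model of acetonitrile is 31.5 kcal/mol above the complex of the two partners, with N10-H1 at 1.06 Å (bond order 0.75), H1-C1 at 1.84 Å (0.10), C6-F8 at 2.22 Å (0.10).

One question remains, the one about the hydrogen transfer itself. Is H1 handed over from carbon to nitrogen in a single motion? As for the overall course, along the path the bonds change in one stage. For the two bonds to the hydrogen, along the path H1-C1 and N10-H1 change together.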